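One bond has to break in `COc1ccc([C@@:8]2(C)[CH2:1][CH:4]=[N:3]2)cc1>>COc1ccc(/[C:8](C)=[N:3]/[CH:4]=[CH2:1])cc1`: C1-C8. No pair of atoms that is unbonded on the left is joined on the right. As drawn, C1-C4 rises to a double bond, N3-C8 rises to a double bond, and C4-N3 drops to a single bond.

As drawn, from left to right, this step is a four-electron ring opening of a 1-azetine.

The reactant has a four-membered ring. What sits on its atoms? C8 is a quaternary carbon with a methyl group and an aryl ring bearing a methoxy group, C1 is a methylene carbon, and C4 carries one hydrogen. The breaking bond therefore joins the substituted carbon to the methylene carbon.

How long is C1-C8 at the saddle point? The calculation starts from C1-C8 measuring 1.58 Å at the reactant end of the path and arrives at C1-C8 measuring 2.15 Å at the transition state.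

How far has that bond come in electronic terms? Bond orders are Wiberg bond orders in the IAO basis and charges are IAO charges, at B3LYP-D3(BJ)/def2-SVP. C1-C8 stands at 49% of its change in bond order at the transition state. The saddle point has C1-C8 with a bond order of 0.51, beside C1-C4 with a bond order of 1.30, N3-C8 with a bond order of 1.22 and C4-N3 with a bond order of 1.64.

Where between reactant and product does this structure lie? The saddle point is central.

Does anything lie between the two ends of the path? The path has a single stage.

Which end of C1-C8 takes up charge on the way? The two ends of that bond carry a charge of -0.29 e on C1 at the reactant end of the path and a charge of 0.16 e on C8. Then come a charge of -0.38 e on C1 at the transition state and a charge of 0.19 e on C8.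

How high is the barrier? What follows is electronic energy at ωB97M-V/def2-TZVP on geometries from B3LYP-D3(BJ)/def2-SVP in the gas phase wherever nothing else is named, with each barrier counted from the minimum at the reactant end of the path. The climb comes out as a 34.0 kcal/mol barrier in electronic energy above the minimum at the reactant end of the path at ωB97M-V/def2-TZVP//B3LYP-D3(BJ)/def2-SVP in the gas phase.

What happens with a solvent around the molecule? Going from the gas phase to the SMD (solvation model based on density) continuum model of acetonitrile at B3LYP-D3(BJ)/def2-SVP, in electronic energy, moves the barrier, counted from the reactant at its lowest located minimum, by 0.7 kcal/mol, which counts as about the same.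

Where does the step end, with the ring open? The calculation places it at a reaction energy of -6.2 kcal/mol in electronic energy between the minima at the two ends of the path at ωB97M-V/def2-TZVP//B3LYP-D3(BJ)/def2-SVP in the gas phase.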